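Which barriers do the four paths from the diene `Cl[C:6]([CH:7]=[CH2:9])=[CH2:1]` and the dienophile `C/[CH:3]=[CH:8]/C=O` show, and in what do their transition states differ?

All four paths share these two starting molecules and the same kind of bond change. The diene carries chlorine on C6, and its two ends are C1 and C9, with C7 between C6 and C9. The dienophile has its double bond between C3 and C8, a methyl group on C3 and a formyl group on C8. Each path ties both diene ends to C3 and C8 in the same step: two carbon-carbon bonds form, a six-membered ring closes, and the chlorine stays on C6. On the changes of these bonds, bond orders are Wiberg bond orders in the IAO basis, at B3LYP-D3(BJ)/def2-SVP. In the new ring C7-C6 rises to a double bond, while C9-C7, C6-C1 and C3-C8 each drop to a single bond.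

The fork is a matter of which diene end meets which carbon of the dienophile. The meta paths run as `Cl[C:6]([CH:7]=[CH2:9])=[CH2:1].C/[CH:3]=[CH:8]/C=O>>C[C@@H:3]1[CH2:9][CH:7]=[C:6](Cl)[CH2:1][C@H:8]1C=O`: C9-C3 and C1-C8 form. The para paths run as `Cl[C:6]([CH:7]=[CH2:9])=[CH2:1].C/[CH:3]=[CH:8]/C=O>>C[C@H:3]1[CH2:1][C:6](Cl)=[CH:7][CH2:9][C@@H:8]1C=O`: C9-C8 and C1-C3 form. Each of these two ways of joining the molecules goes by two names, exo and endo, with the formyl group as the reference: endo has it pointing towards the two inner carbons of the diene, exo away from them. The exo meta path ends at `C[C@@H]1CC=C(Cl)C[C@H]1C=O`, the endo meta path at `C[C@H]1CC=C(Cl)C[C@@H]1C=O`, and the para paths both at `C[C@H]1CC(Cl)=CC[C@@H]1C=O`. The meta products are drawn as mirror images, but the hand is arbitrary: each path gives both enantiomers of its product.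

Three questions stay open. How far have the new bonds come at each transition state? How high is each barrier? And which new bond has come further on each path?

At every transition state the reacting atoms form a ring of six atoms, and the formyl group is s-cis. On the exo meta path the optimised structure has 2.08 Å for C9-C3 and 2.45 Å for C1-C8 at the transition state of the exo meta path, and the two forming bonds have made 36% of their change in bond order on average. The endo meta path has 2.08 Å for C9-C3 and 2.46 Å for C1-C8 at the transition state of the endo meta path, and the two forming bonds have made 36% of their change in bond order on average. On the endo para path the saddle point shows 2.53 Å for C9-C8 and 2.07 Å for C1-C3 at the transition state of the endo para path, and the two forming bonds have made 35% of their change in bond order on average. The exo para path comes with 2.54 Å for C9-C8 and 2.05 Å for C1-C3 at the transition state of the exo para path, and the two forming bonds have made 36% of their change in bond order on average.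

Now the energies of these four saddle points. Unless something else is named, barriers are counted from the separated molecules and given in electronic energy, in the gas phase, at ωB97M-V/def2-TZVP//B3LYP-D3(BJ)/def2-SVP. The calculation gives a 19.6 kcal/mol barrier in electronic energy above the separated molecules at ωB97M-V/def2-TZVP//B3LYP-D3(BJ)/def2-SVP in the gas phase on the exo meta path. Next comes a 19.8 kcal/mol barrier in electronic energy above the separated molecules at ωB97M-V/def2-TZVP//B3LYP-D3(BJ)/def2-SVP in the gas phase on the endo meta path. Turning to the para pair, there is a 19.6 kcal/mol barrier in electronic energy above the separated molecules at ωB97M-V/def2-TZVP//B3LYP-D3(BJ)/def2-SVP in the gas phase on the endo para path. Beside it stands an 18.6 kcal/mol barrier in electronic energy above the separated molecules at ωB97M-V/def2-TZVP//B3LYP-D3(BJ)/def2-SVP in the gas phase on the exo para path.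

How do the two para paths compare? The barrier in electronic energy above the separated molecules at ωB97M-V/def2-TZVP//B3LYP-D3(BJ)/def2-SVP in the gas phase of the endo para path and that of the exo para path lie 1.0 kcal/mol apart, which counts as about the same. The exo para path and the endo para path lie too close to name a winner. Across the fork, from the endo meta path to the exo para path the barrier in electronic energy above the separated molecules at ωB97M-V/def2-TZVP//B3LYP-D3(BJ)/def2-SVP in the gas phase goes down by 1.2 kcal/mol, from 19.8 kcal/mol to 18.6 kcal/mol. For the remaining two paths, the barrier in electronic energy above the separated molecules at ωB97M-V/def2-TZVP//B3LYP-D3(BJ)/def2-SVP in the gas phase on the endo para path, 19.6 kcal/mol, and that on the exo meta path, 19.6 kcal/mol, are about the same. The series spans a range of 1.2 kcal/mol between the lowest and the highest value of the barrier in electronic energy above the separated molecules at ωB97M-V/def2-TZVP//B3LYP-D3(BJ)/def2-SVP in the gas phase in the series.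

Now the new bonds at the saddle points, one orientation at a time. On the meta side, C9-C3 is further along than C1-C8 at the transition state of the exo meta path; likewise, at the transition state of the endo meta path, C1-C8 is less advanced than C9-C3. On the para side, at the transition state of the endo para path, C1-C3 is further along than C9-C8, and at the transition state of the exo para path, C1-C3 is further along than C9-C8.

How even is the progress of the two new bonds? The meta pair shows a synchronicity of 0.77 at the transition state of the exo meta path and a synchronicity of 0.73 at the transition state of the endo meta path. The para pair shows a synchronicity of 0.68 at the transition state of the endo para path and a synchronicity of 0.69 at the transition state of the exo para path.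

Where on the path do the saddle points stand? The transition state is early in all four paths.

Now the reaction energies. In rising order of the reaction energy in electronic energy between the separate, relaxed molecules of the two sides at ωB97M-V/def2-TZVP//B3LYP-D3(BJ)/def2-SVP in the gas phase: the endo para path, -43.9 kcal/mol, and the exo para path, -43.9 kcal/mol, and the endo meta path, -43.7 kcal/mol, and the exo meta path, -43.7 kcal/mol, about the same.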